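Start with the bonds that have to be made and broken in `CC(C)C/[CH:5]=[CH:8]/[CH2:9][N:3]=[N+:2]=[N-:4]>>CC(C)C[C@@H:5]([CH:8]=[CH2:9])[N:4]=[N+:2]=[N-:3]`: N4-C5 forms and N3-C9 breaks. What links these two bonds? In the reactant the azide chain runs N3, N2, N4, with N3 bonded to C9 and N4 at the free end, while C5 and C8 share the double bond. In the same step C9-C8 rises to a double bond and C8-C5 drops to a single bond. The nitrogen chain has moved its point of attachment from C9 to C5, and C5 now carries the branched alkyl chain, the azide and C8. The step drawn here, read from left to right, is a [3,3]-sigmatropic shift of an allylic azide (Winstein rearrangement).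

What is open? How high is the barrier of this step, in which kind of energy, counted from where, and where does the step end? For all of this, energies are given in electronic energy at ωB97M-V/def2-TZVP//B3LYP-D3(BJ)/def2-SVP in the gas phase, unless something else is named, and a barrier is counted from the reactant at its lowest located minimum. On that footing the calculation finds a barrier of 26.3 kcal/mol in electronic energy above the reactant at its lowest located minimum at ωB97M-V/def2-TZVP//B3LYP-D3(BJ)/def2-SVP in the gas phase.

Now go through the kinds of energy, one at a time. Zero-point energy is the vibrational energy that a molecule keeps even at absolute zero. Include it and you arrive at a barrier of 25.3 kcal/mol in electronic energy with zero-point energy above the reactant at its lowest located minimum at ωB97M-V/def2-TZVP//B3LYP-D3(BJ)/def2-SVP in the gas phase. What about enthalpy? Here you meet a barrier of 24.8 kcal/mol in enthalpy above the reactant at its lowest located minimum at ωB97M-V/def2-TZVP//B3LYP-D3(BJ)/def2-SVP in the gas phase. Going from electronic energy to enthalpy at B3LYP-D3(BJ)/def2-SVP in the gas phase lowers the barrier, counted from the reactant at its lowest located minimum, by 1.5 kcal/mol. And free energy? The harmonic treatment brings a barrier of 26.8 kcal/mol in free energy (harmonic, 1 atm) above the reactant at its lowest located minimum at ωB97M-V/def2-TZVP//B3LYP-D3(BJ)/def2-SVP in the gas phase. What do the low modes do? Treated after Grimme, they bring a barrier of 26.2 kcal/mol in free energy (low modes after Grimme, 1 atm) above the reactant at its lowest located minimum at ωB97M-V/def2-TZVP//B3LYP-D3(BJ)/def2-SVP in the gas phase. The standard state is the remaining switch. Harmonic modes give a barrier of 26.8 kcal/mol in free energy (harmonic, 1 M) above the reactant at its lowest located minimum at ωB97M-V/def2-TZVP//B3LYP-D3(BJ)/def2-SVP in the gas phase, and low modes after Grimme give a barrier of 26.2 kcal/mol in free energy (low modes after Grimme, 1 M) above the reactant at its lowest located minimum at ωB97M-V/def2-TZVP//B3LYP-D3(BJ)/def2-SVP in the gas phase.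

From where is all this counted? So far, from the reactant at its lowest located minimum. The minimum at the reactant end of the path is a starting point of its own, and from there you count a barrier of 26.4 kcal/mol in electronic energy above the minimum at the reactant end of the path at ωB97M-V/def2-TZVP//B3LYP-D3(BJ)/def2-SVP in the gas phase.

Where does the step lead? You get a reaction energy of 2.1 kcal/mol in electronic energy between the minima at the two ends of the path at B3LYP-D3(BJ)/def2-SVP in the gas phase. The step closes with a reaction energy of 1.7 kcal/mol in electronic energy between the minima at the two ends of the path at ωB97M-V/def2-TZVP//B3LYP-D3(BJ)/def2-SVP in the gas phase.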